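For the step `c1cc(CS(=O)(=O)c2[nH]n[c:8](n2)[O-:5])ccc1.[CH2:1]([Br:4])C=C>>c1ccc(CS(=O)(=O)c2[nH]n[c:8](n2)[O:5][CH2:1]C=C)cc1.[Br-:4]`, how high is the barrier and how long are O5-C1 and C1-Br4 at the saddle?

The forecaster could see the structures, the bonds that change, the level, the medium and the question, and it could see no number of the calculation. In kind, the step is a displacement of halide from an alkyl halide by an aryloxide. In the substrate, O5 is bonded to C8 of the ring and bears the negative charge, and the same ring carries the sulfonyl group. In the allyl bromide, C1 carries Br4 and stands next to the vinyl group. O5-C1 forms and C1-Br4 breaks.

The forecaster reasoned that the negative charge was spread over O5 and the ring nitrogens. It argued that the sulfonyl group would stabilize that charge further, so O5 should be a rather weak nucleophile. The forecaster reasoned that such a stabilized anion would gain little from concentrating charge on a new bond. The vinyl group should lower the barrier slightly by overlap with the breaking and forming bonds, and bromide should help as a good leaving group. Against this, the binding of the two partners would be partly given up at the transition state. The forecaster judged that the reaction would be only modestly exothermic, so the transition state should be fairly central. It reasoned that the weak nucleophile would have to approach C1 closely before bromide departed. From these points the forecaster inferred a barrier and a length for each changing bond.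

Numbers mean gas-phase electronic energy, counted from the two partners' complex, unless said otherwise. Both energies and geometries stem from a neural network potential named OrbMol v2. The calculation returns a 12.3 kcal/mol barrier, and the blind guess of 14.0 kcal/mol for the barrier was 1.7 kcal/mol too high. A single initial conformer lies behind the barrier.

Next comes the transition state itself. The charges and the Wiberg bond orders are those of GFN2-xTB. The saddle point shows O5-C1 with a bond order of 0.24 at the transition state and C1-Br4 with a bond order of 0.52. On the ring side stands C8-O5 with a bond order of 1.38. The computed structure has an angle O5-C1-Br4 of 166° at the saddle. Between the partners, the substrate has given up charge at the transition state, and the allyl bromide has taken up charge at the saddle point.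

Now the lengths. The product has an O5-C1 distance of 1.45 Å at the product end. At the saddle point the computed structure has O5-C1 of length 2.12 Å at the saddle, and the forecast of 2.00 Å for O5-C1 turned out 0.12 Å too short. The reactant side shows a C1-Br4 separation of 1.98 Å at the reactant end of the path. The transition state in turn has C1-Br4 of length 2.42 Å in the transition state, and the guess of 2.37 Å for C1-Br4 proved 0.05 Å too short. The potential imitates ωB97M-V/def2-TZVPD.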